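`FC(F)(F)[C:5]([CH:3]=[CH2:1])=[CH2:6].O=[N+]([O-])[CH:8]=[CH2:7]>>O=[N+]([O-])[C@@H:8]1[CH2:6][C:5](C(F)(F)F)=[CH:3][CH2:1][CH2:7]1`

`C[C:5]([CH:3]=[CH2:1])=[CH2:6].O=[N+]([O-])[CH:8]=[CH2:7]>>C[C:5]1=[CH:3][CH2:1][CH2:7][C@@H:8]([N+](=O)[O-])[CH2:6]1`

One class holds both reactions shown: taken from left to right as drawn, either one is a Diels-Alder reaction.

Both reactions have the same partner on the left-hand side, the two-carbon unit C7-C8 with a nitro group on C8, and both set it beside a chain of four carbons, C1, C3, C5 and C6. In the trifluoromethyl member and the methyl member alike, the right-hand side is one molecule: a ring of six atoms, running C1, C3, C5, C6, C8, C7 and back to C1. The right-hand side has two bonds that the left-hand side has not: C1-C7 and C6-C8 form, each joining an end of the chain to a carbon of the nitro partner. No two atoms joined on the left-hand side are parted on the right-hand side. C1-C3 drops to a single bond, C5-C6 drops to a single bond, C7-C8 drops to a single bond, and C3-C5 rises to a double bond. The one group that is changed stands on C5: a trifluoromethyl group in the trifluoromethyl member, a methyl group in the methyl member. C5 is an atom whose bonds change, though it takes part in neither new bond; its neighbour C6 carries C6-C8, and C1-C7 lies further off. On the right-hand side the group stands on C5 as a ring atom, between C3-C5 and C5-C6.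

The four numbers rest on the structures optimised at B3LYP-D3(BJ)/def2-SVP, on which the harmonic frequencies are computed at the same level; a reaction energy is, for both members, the difference between the separate, relaxed molecules of the two sides, left-hand side subtracted from right-hand side; reaction energies are ranked with their signs, the more negative being the lower, and not ranked at 1.0 kcal/mol or less apart; what is compared throughout is the reaction energy at B3LYP-D3(BJ)/def2-SVP in the gas phase; each free energy is that of ideal gases at 1 atm and 298.15 K; where two molecules become one, the free motion of two is traded for vibration in one, and the entropy so lost puts the reaction energy in free energy above the electronic one.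

In electronic energy the trifluoromethyl member shows a reaction energy of -54.1 kcal/mol, the methyl member one of -51.9 kcal/mol; the difference comes to 2.2 kcal/mol, and the lower value belongs to the trifluoromethyl member.

The reaction energies in free energy are -35.1 kcal/mol (the trifluoromethyl member) and -33.2 kcal/mol (the methyl member): a difference of 1.9 kcal/mol, and the trifluoromethyl member lies lower.

Run the methyl member's reaction forwards and the trifluoromethyl member's backwards, on paper: the energy of that exchange is the methyl member's reaction energy less the trifluoromethyl member's.

From electronic energy to free energy, +19.0 kcal/mol is the shift of the trifluoromethyl member's reaction energy and +18.7 kcal/mol that of the methyl member's; the difference reads +2.2 kcal/mol in electronic energy and +1.9 kcal/mol in free energy and so changes by 0.3 kcal/mol.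

For 3,577 pairs from 3,821 reactions of the class, the median sizes are 18.9 kcal/mol for the shift of a reaction energy and 0.4 kcal/mol for the change of a difference; in eight pairs out of ten the change stays at 0.8 kcal/mol or less; for the 2,301 pairs that can be ranked in electronic energy, the ranking in free energy is the same in 2,071, reversed in none and too close to call in 230; this pair was itself counted.

For one more pair from the class, carry the difference in electronic energy over unchanged; eight times out of ten the difference in free energy lies within 0.8 kcal/mol of that; in 2,071 of the 2,301 ranked pairs the lower member stays the same; single reaction energies are shifted at least twice as much, 18.9 kcal/mol against 0.4 kcal/mol in the median; agreement between the two settings is counted; the accuracy of the harmonic treatment is a separate matter.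

For this pair the rule is off by 0.3 kcal/mol, a miss within the 0.8 kcal/mol that covers eight pairs in ten; and the trifluoromethyl member keeps the lower reaction energy from electronic energy to free energy.

How often such an estimate holds was counted on some computed cases of the class; for further cases it may hold less often.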